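Right, I start with the drawing. The step is `COC[C:6](/[CH:8]=[CH:4]\[CH:2]=[CH2:7])=[CH:11]/[CH:9]=[CH2:10]>>COC[C:6]1=[CH:8]/[CH:4]=[CH:2]\[CH2:7][CH2:10]/[CH:9]=[CH:11]\1`. I walk along the chain: C10, C9, C11, C6, C8, C4, C2, C7. Four double bonds alternate along it: C9-C10, C6-C11, C4-C8 and C2-C7. The two ends, C7 and C10, are bare methylene ends. Their neighbours, C9 and C2, each carry one hydrogen and no group. The only substituent is a methoxymethyl group, and it stands on C6, an inner carbon of the chain. That settles what the ends carry.

Now the bonds. C7-C10 forms. C2-C4, C8-C6 and C11-C9 each rise to a double bond. C7-C2, C4-C8, C6-C11 and C9-C10 each drop to a single bond. The drawn product is a ring of eight carbons with three double bonds, and the methoxymethyl group is still on C6. I am done with the drawing.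

The step drawn here, read from left to right, is an 8 pi electrocyclic ring closure of an octatetraene. The barrier is counted from the lowest conformer of the tetraene; the reactant end of the computed path is a coiled form of the chain that lies above that conformer, so a height counted from that end is smaller and is not the barrier of the reaction.

Next, the structures behind the energies. The saddle point and the minima on both sides are optimised at B3LYP-D3(BJ)/def2-SVP. Every other level is a single point on those structures. Two questions are open for me. How high is this barrier? And how far does its number differ from one level to the next? I need the convention before I touch an energy: unless something else is named, barriers are counted from the reactant at its lowest located minimum and given in electronic energy, in the gas phase, at B3LYP-D3(BJ)/def2-SVP.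

I take the shifts before the barriers. I begin with the level that keeps the basis set of the geometry and changes the functional. In electronic energy in the gas phase, the change from B3LYP-D3(BJ)/def2-SVP to ωB97X-D/def2-SVP//B3LYP-D3(BJ)/def2-SVP raises the barrier, counted from the reactant at its lowest located minimum, by 1.6 kcal/mol. The next level stays in the same family of names, with another functional and another basis set. In electronic energy in the gas phase, the change from B3LYP-D3(BJ)/def2-SVP to ωB97M-V/def2-TZVP//B3LYP-D3(BJ)/def2-SVP raises the barrier, counted from the reactant at its lowest located minimum, by 2.9 kcal/mol. The third level has a functional and a basis set of different names again. In electronic energy in the gas phase, the change from B3LYP-D3(BJ)/def2-SVP to M06-2X/6-311+G(d,p)//B3LYP-D3(BJ)/def2-SVP raises the barrier, counted from the reactant at its lowest located minimum, by 1.7 kcal/mol.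

Now the barriers themselves, in the same order. My starting point is a 12.1 kcal/mol barrier above the reactant at its lowest located minimum, in electronic energy at B3LYP-D3(BJ)/def2-SVP in the gas phase. Then I write down a 13.7 kcal/mol barrier above the reactant at its lowest located minimum, in electronic energy at ωB97X-D/def2-SVP//B3LYP-D3(BJ)/def2-SVP in the gas phase. Next comes a 15.0 kcal/mol barrier above the reactant at its lowest located minimum, in electronic energy at ωB97M-V/def2-TZVP//B3LYP-D3(BJ)/def2-SVP in the gas phase. The third entry is a 13.8 kcal/mol barrier above the reactant at its lowest located minimum, in electronic energy at M06-2X/6-311+G(d,p)//B3LYP-D3(BJ)/def2-SVP in the gas phase.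

One question remains: where does the ring stand against the open chain? I keep the same order of levels. The calculation gives a reaction energy that comes to -12.9 kcal/mol between the reactant and the product, each at its lowest located minimum, in electronic energy at B3LYP-D3(BJ)/def2-SVP in the gas phase. Next I note a reaction energy that comes to -19.4 kcal/mol between the reactant and the product, each at its lowest located minimum, in electronic energy at ωB97X-D/def2-SVP//B3LYP-D3(BJ)/def2-SVP in the gas phase. Then comes a reaction energy that comes to -16.7 kcal/mol between the reactant and the product, each at its lowest located minimum, in electronic energy at ωB97M-V/def2-TZVP//B3LYP-D3(BJ)/def2-SVP in the gas phase. The third entry is a reaction energy that comes to -15.7 kcal/mol between the reactant and the product, each at its lowest located minimum, in electronic energy at M06-2X/6-311+G(d,p)//B3LYP-D3(BJ)/def2-SVP in the gas phase.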